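`C[C:7](C#N)=[N+:4]=[N-:9].C[C:5](C)=[N:8]C1CC1`

Notes to self: one saddle point, several barriers.

The diazo carbon C7 carries a methyl group and a cyano group and is joined to N4, with N9 at the end of the chain. On the other molecule, the imine carbon C5 carries two methyl groups, and N8 carries the cyclopropyl ring. As drawn: `C[C:7](C#N)=[N+:4]=[N-:9].C[C:5](C)=[N:8]C1CC1>>C[C@:7]1(C#N)[N:4]=[N:9][N:8](C2CC2)[C:5]1(C)C`.

The step drawn here, read from left to right, is a 1,3-dipolar cycloaddition of a diazo compound to an imine.

Two bonds form, C7-C5 and N9-N8, and C5-N8 drops to a single bond, as does C7-N4. The product holds a five-membered ring of C7, N4, N9, N8 and C5. How high is the climb to the saddle point? What happens to that height when the kind of energy changes, and from where is it counted?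

Convention for these notes: energies are given in electronic energy at ωB97M-V/def2-TZVP//B3LYP-D3(BJ)/def2-SVP in the gas phase and a barrier is counted from the separated molecules, unless something else is named. The bare number in the calculation is a barrier of 22.9 kcal/mol in electronic energy above the separated molecules at ωB97M-V/def2-TZVP//B3LYP-D3(BJ)/def2-SVP in the gas phase. One kind along, the zero-point term brings a barrier of 24.3 kcal/mol in electronic energy with zero-point energy above the separated molecules at ωB97M-V/def2-TZVP//B3LYP-D3(BJ)/def2-SVP in the gas phase. The enthalpy of activation is the difference in enthalpy between the saddle point and the starting molecules, meaning the heat content with its vibrational and thermal terms, at constant pressure. For this step the calculation has a barrier of 23.3 kcal/mol in enthalpy above the separated molecules at ωB97M-V/def2-TZVP//B3LYP-D3(BJ)/def2-SVP in the gas phase. Free energy comes next, with a barrier of 38.9 kcal/mol in free energy (harmonic, 1 atm) above the separated molecules at ωB97M-V/def2-TZVP//B3LYP-D3(BJ)/def2-SVP in the gas phase. Switching the treatment of the low modes gives a barrier of 39.0 kcal/mol in free energy (low modes after Grimme, 1 atm) above the separated molecules at ωB97M-V/def2-TZVP//B3LYP-D3(BJ)/def2-SVP in the gas phase. Changing the standard state as well gives a barrier of 37.1 kcal/mol in free energy (low modes after Grimme, 1 M) above the separated molecules at ωB97M-V/def2-TZVP//B3LYP-D3(BJ)/def2-SVP in the gas phase.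

Now the starting point. The two partners also form a complex, and the count can start from that minimum. From there the calculation finds a barrier of 29.4 kcal/mol in electronic energy above the complex of the two partners at ωB97M-V/def2-TZVP//B3LYP-D3(BJ)/def2-SVP in the gas phase. The same zero carries a barrier of 32.7 kcal/mol in free energy (low modes after Grimme, 1 M) above the complex of the two partners at ωB97M-V/def2-TZVP//B3LYP-D3(BJ)/def2-SVP in the gas phase. Counted from the complex of the two partners the barrier in electronic energy at B3LYP-D3(BJ)/def2-SVP in the gas phase is 8.6 kcal/mol higher than counted from the separated molecules. The depth of the complex is no sharp number here: in a double-zeta basis close partners borrow each other's basis functions, and that lowers both the complex and the transition state by a few kcal/mol against the separated molecules.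

Last, where the step leads. The path shows a reaction energy of -10.5 kcal/mol in electronic energy between the minima at the two ends of the path at B3LYP-D3(BJ)/def2-SVP in the gas phase. The step has a reaction energy of -17.9 kcal/mol in electronic energy between the minima at the two ends of the path at ωB97M-V/def2-TZVP//B3LYP-D3(BJ)/def2-SVP in the gas phase.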